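Four bonds are at stake in the step `N#Cc1cc[nH:8][c:1](=[O:5])c1.[OH2:3]>>N#Cc1cc[n:8][c:1]([OH:5])c1.[OH2:3]`: H8-N8 and O3-H3 break, and H8-O3 and O5-H3 form. As drawn, from left to right, this step is a tautomerisation by a 1,3-proton shift over one relay molecule. Partner A is `N#Cc1cc[nH:8][c:1](=[O:5])c1`, which bears C1, H8, O5 and N8, and partner B is `[OH2:3]`, which bears O3 and H3.

Partner A is a six-membered ring with a cyano group on one of its carbons. N8 is a ring nitrogen that carries H8, and its neighbour C1 carries O5 as a carbonyl oxygen; one ring carbon with its hydrogen separates C1 from the carbon bearing the cyano group. Partner B gives H3 to O5 and takes H8 from N8, so O3 carries two hydrogens on both sides of the arrow, one of them exchanged. In the drawn product C1-O5 drops to a single bond, and N8 has no hydrogen left.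

Several questions stand open. Do H8 and H3 travel in one event, or does an intermediate lie between the two ends? How far has each bond come at the transition state? Which partner gives electrons, and what does it cost to bend each partner into shape? How high is the barrier, and where does the step end?

On the route, the path has a single stage, and along the path O5-H3 and O3-H3 change together. At the saddle point the optimised structure has H8-O3 at 1.16 Å and O5-H3 at 1.29 Å and H8-N8 at 1.36 Å and O3-H3 at 1.16 Å at the transition state, with a single imaginary frequency of 1451i cm-1. For comparison, the two bonds that break start from an H8-N8 distance of 1.03 Å at the reactant end of the path and an O3-H3 distance of 0.98 Å. The two bonds that form arrive at an H8-O3 distance of 0.99 Å at the product end of the path and an O5-H3 distance of 0.99 Å.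

By bond order is meant the Wiberg bond order in the IAO basis, by charge the IAO charge, at B3LYP-D3(BJ)/ma-def2-SVP (with p functions on hydrogen). For the two bonds that break, H8-N8 stands at 58% of its change in bond order at the transition state, and O3-H3 stands at 43% of its change in bond order. For the two bonds that form, H8-O3 stands at 59% of its change in bond order, and O5-H3 stands at 44% of its change in bond order. Across all four, the four forming and breaking bonds have made 51% of their change in bond order on average, and this is a central transition state. At the ring carbon, the calculation has C1-O5 with a bond order of 1.30 at the transition state.

Now the flow of electrons between the partners. Partner B has given up 0.08 e of charge at the transition state, and partner A has taken up 0.08 e of charge at the transition state. Locally, the water oxygen shows O3 with a charge of -0.76 e at the reactant end of the path and O3 with a charge of -0.65 e at the transition state. The matching entries for the ring nitrogen are N8 with a charge of -0.22 e at the reactant end of the path and N8 with a charge of -0.27 e at the transition state.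

Next comes the height of the climb. The level is ωB97M-V/def2-TZVP//B3LYP-D3(BJ)/ma-def2-SVP (with p functions on hydrogen) in a conductor-like polarizable continuum model of water, the energies are given in electronic energy and a barrier is counted from the separated molecules, unless something else is named; the geometries were optimised in that medium too. The calculation gives an 11.2 kcal/mol barrier above the separated molecules, in electronic energy at ωB97M-V/def2-TZVP//B3LYP-D3(BJ)/ma-def2-SVP (with p functions on hydrogen) in a conductor-like polarizable continuum model of water. Bending the two partners into shape is the next matter: the electronic distortion energy of partner A at B3LYP-D3(BJ)/ma-def2-SVP (with p functions on hydrogen) in a conductor-like polarizable continuum model of water, 36.2 kcal/mol, is larger than that of partner B, 15.3 kcal/mol. Opposing this cost stands an electronic interaction energy of -41.4 kcal/mol between the two distorted partners at the transition state at B3LYP-D3(BJ)/ma-def2-SVP (with p functions on hydrogen) in a conductor-like polarizable continuum model of water. The calculation places the end of the step at a 3.8 kcal/mol reaction energy between the separate, relaxed molecules of the two sides, in electronic energy at ωB97M-V/def2-TZVP//B3LYP-D3(BJ)/ma-def2-SVP (with p functions on hydrogen) in a conductor-like polarizable continuum model of water.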